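One group differs between the two reactants. The acetyl member `CC(=O)CCc1noc(=O)o1` has an acetyl group at the end of its two-carbon chain, and the trifluoromethyl member `O=c1onc(CCC(F)(F)F)o1` has a trifluoromethyl group in that place. Both chains end on the same five-membered ring.

Labelled for the acetyl member, the reaction is `CC(=O)C[CH2:4][c:6]1[n:1][o:5][c:3](=O)[o:8]1>>CC(=O)C[CH2:4][N:1]=[C:6]=[O:8].O=[C:3]=[O:5]`, and the trifluoromethyl member carries the same atom labels. C4-N1 forms, while C4-C6, N1-O5 and C3-O8 break. C3 and O5 leave as carbon dioxide.

No bond to the varied group changes. It stands on the chain carbon next to C4, the atom that moves from C6 to N1. What does a change at that position do to the barrier? And what does it do to the bonds at the transition state?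

For the energies that follow, unless something else is named, an energy here is an electronic energy at ωB97M-V/def2-TZVP on geometries from B3LYP-D3(BJ)/def2-SVP in the gas phase, and a barrier is counted from the reactant at its lowest located minimum. In the calculation, from the acetyl member to the trifluoromethyl member the barrier in electronic energy above the reactant at its lowest located minimum at ωB97M-V/def2-TZVP//B3LYP-D3(BJ)/def2-SVP in the gas phase goes down by 1.5 kcal/mol, from 43.0 kcal/mol to 41.5 kcal/mol.

Now the transition states. For the bonds and atoms, the charges are IAO charges and the bond orders are of Wiberg's kind, in the IAO basis, at B3LYP-D3(BJ)/def2-SVP. Set side by side, the two members are about the same in the share of its change in bond order that C4-N1 has made, the share of its change in bond order that C4-C6 has made, the share of its change in bond order that N1-O5 has made, the share of its change in bond order that C3-O8 has made, the charge on C4, the charge on C6, the charge on N1, the charge on O5, the charge on C3 and the charge on O8, all at the transition state.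

Each member can still be read on its own. C4 is the reacting atom nearest the varied group, so its new bond comes up for comparison with N1-O5. The calculation finds that at the transition state of the acetyl member, C4-N1 is less advanced than N1-O5, and at the transition state of the trifluoromethyl member, C4-N1 is less advanced than N1-O5.

And C4-C6, the other bond at C4? At the transition state of the acetyl member, N1-O5 is further along than C4-C6, and at the transition state of the trifluoromethyl member, C4-C6 is less advanced than N1-O5.

C3-O8 touches neither C4 nor N1. How does it compare with the two bonds at C4? C3-O8 is further along than C4-N1 at the transition state of the acetyl member, and C3-O8 is further along than C4-C6 at the transition state of the acetyl member. At the transition state of the trifluoromethyl member, C3-O8 is further along than C4-N1, and at the transition state of the trifluoromethyl member, C4-C6 is less advanced than C3-O8. In the ring of the trifluoromethyl member, C3-O8 is further along than N1-O5 at the transition state of the trifluoromethyl member.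

Where on the path does the saddle point lie? In the calculation, the transition state is central in both members.

Where does the step end? Computed for the separated products, the reaction energy in electronic energy between the separate, relaxed molecules of the two sides at ωB97M-V/def2-TZVP//B3LYP-D3(BJ)/def2-SVP in the gas phase for the acetyl member, -35.4 kcal/mol, and that for the trifluoromethyl member, -36.2 kcal/mol, are about the same.

The method behind the geometries has its own pair of barriers: the barrier in electronic energy above the reactant at its lowest located minimum at B3LYP-D3(BJ)/def2-SVP in the gas phase for the acetyl member, 39.7 kcal/mol, and that for the trifluoromethyl member, 39.0 kcal/mol, are about the same.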